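`[CH:8]#[N+:6][CH2-:7].C[Se][CH:3]=[CH2:9]>>C[Se][C@H:3]1[CH2:7][N:6]=[CH:8][CH2:9]1`

`[CH:8]#[N+:6][CH2-:7].N#CC[CH:3]=[CH2:9]>>N#CC[C@@H:3]1[CH2:7][N:6]=[CH:8][CH2:9]1`

Read from left to right, both reactions drawn here are of one class: each is a 1,3-dipolar cycloaddition of a nitrile ylide to an alkene.

The single change between the two drawings is the group on C3 of the alkene: a methylseleno group, bound through selenium, in the methylseleno member, and a cyanomethyl group, bound through its methylene carbon, in the cyanomethyl member. Both members use the same nitrile ylide, `[CH:8]#[N+:6][CH2-:7]`, with one hydrogen on C8, the positive charge on N6 and the negative charge on C7, a methylene end. In each alkene, C3 is double-bonded to C9, a methylene end. Two bonds form, C8-C9 and C7-C3, and C9-C3 drops to a single bond. The changed group stands directly on C3, an atom that gains a bond. Each product is a five-membered ring of four carbons and one nitrogen. In that ring N6 is double-bonded to C8, and C3 carries the group.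

Electronic energy and the gas phase apply to every barrier here; gaps of 1.0 kcal/mol or less are left uncalled; either member's barrier starts from the separated molecules; the energies at both levels rest on the geometries optimised at B3LYP-D3(BJ)/def2-SVP. For the methylseleno member the barrier at B3LYP/def2-SVP is 10.1 kcal/mol, for the cyanomethyl member it is 9.7 kcal/mol; the gap, 0.4 kcal/mol, is too close to call. At B3LYP-D3(BJ)/def2-SVP the barrier is 4.3 kcal/mol for the methylseleno member and 3.2 kcal/mol for the cyanomethyl member; between the two lies a gap of 1.1 kcal/mol, the cyanomethyl member being the lower. From B3LYP/def2-SVP to B3LYP-D3(BJ)/def2-SVP the methylseleno member's barrier moves by -5.8 kcal/mol and the cyanomethyl member's by -6.5 kcal/mol; the cyanomethyl member's barrier less the methylseleno member's makes a gap of -0.4 kcal/mol before the change and of -1.1 kcal/mol after, a move of 0.7 kcal/mol. With 84 pairs of 96 reactions of this class counted, 6.9 kcal/mol is the median size of a barrier's move and 0.5 kcal/mol that of a gap's; eight of ten gaps move by 1.0 kcal/mol or less; taken over the 57 pairs whose gap is called at B3LYP/def2-SVP: the same order at B3LYP-D3(BJ)/def2-SVP in 50, the other order in none, too close to call in 7; this pair is among those counted. For a further pair of this class, take the gap at B3LYP/def2-SVP as the estimate of the gap at B3LYP-D3(BJ)/def2-SVP, usually to within 1.0 kcal/mol; the barriers themselves move at least twice as far: 6.9 kcal/mol in the median against 0.5 kcal/mol; these numbers are on the change of level alone, not on how true either level is. With 0.7 kcal/mol, the move of this pair's gap lies within the allowance of 1.0 kcal/mol; the order of the two is too close to call at B3LYP/def2-SVP and called at B3LYP-D3(BJ)/def2-SVP, with the cyanomethyl member the lower.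

How often such an estimate holds was counted on some computed cases of the class; for further cases it may hold less often.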